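Which bonds have to be made and broken in the step `C[C:4](C)([S@@+:1](c1ccoc1)[CH2-:3])[CH3:6]>>c1cc([S:1][CH3:3])co1.C[C:4](C)=[CH2:6]`, and what does its barrier come to?

The bond H6-C3 has to be made, and the bonds H6-C6 and C4-S1 have to be broken. The step drawn here, read from left to right, is an alpha',beta elimination of a free sulfonium ylide over five centres, the ylide carbon taking the beta hydrogen, giving an alkene and a sulfide.

The reactant `[CH2-:3][S@+:1](c1ccoc1)[C:4](C)(C)[CH3:6]` is one neutral molecule with two formal charges on neighbouring atoms: S1 bears the positive charge, and C3, the methylene carbon bonded to it, bears the negative charge. S1 has three carbon substituents, namely C3, C4 and a carbon of a furan ring, and it is drawn with a defined configuration. The ring carbon on S1 is not adjacent to the ring oxygen. C4 is the central carbon of a tert-butyl group: it bears S1, two methyl groups and C6, and C6 is a third methyl carbon, with H6 as one of its three hydrogens. In the alkene `[CH2:6]=[C:4](C)C`, C6-C4 rises to a double bond, and C6 is a methylene end. In the sulfide `[CH3:3][S:1]c1ccoc1`, S1 carries no formal charge and bears two carbons, and C3 is a methyl carbon that holds the former H6.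

The two barriers told here count from the reactant at its lowest located minimum; in this class one molecule passes through the saddle point; all at B3LYP-D3(BJ)/def2-SVP in the gas phase, the geometries and harmonic frequencies too. A barrier with zero-point energy is the electronic barrier plus the change in the energy that vibrations retain at absolute zero. For this step the calculation gives 8.9 kcal/mol in electronic energy and 7.0 kcal/mol with zero-point energy: its correction is -1.9 kcal/mol. In the 62 steps counted for this class the median correction is -2.2 kcal/mol, four in five from -2.4 kcal/mol to -1.9 kcal/mol; this step's correction lies at the upper end of that range. The class's lesson for a further step: electronic barrier less 2.2 kcal/mol for the barrier with zero-point energy; a margin of 0.3 kcal/mol covered at least four in five counted steps. 8.9 kcal/mol less 2.2 kcal/mol leaves 6.7 kcal/mol; computed: 7.0 kcal/mol; the gap, 0.3 kcal/mol, lies inside the margin. With the geometries unchanged, a better level, ωB97M-V/def2-TZVP, gives this step an electronic barrier of 18.8 kcal/mol.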